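`[Au+:4]<-1(<-[C:2](#[CH:7]1)C[NH:5][C:3](=[O:1])[C@H]1Cc2c(cccc2)C[C@@H]1S(=O)(c1ccc(Cl)cc1)=[O:6])<-[P](C1CCCCC1)(C1CCCCC1)C1CCCCC1`

Gold Au4 in `[Au+:4]<-1(<-[C:2](#[CH:7]1)C[NH:5][C:3](=[O:1])[C@H]1Cc2c(cccc2)C[C@@H]1S(=O)(c1ccc(Cl)cc1)=[O:6])<-[P](C1CCCCC1)(C1CCCCC1)C1CCCCC1>>[Au:4](<-[P](C1CCCCC1)(C1CCCCC1)C1CCCCC1)/[CH:7]=[C:2]1\C[NH+:5]=[C:3]([O:1]1)[C@H]1Cc2ccccc2C[C@@H]1S(=[O:6])(c1ccc(Cl)cc1)=O` holds a phosphorus donor and, side-on, the terminal alkyne C7-C2. The ligands of Au4 at the start include tricyclohexylphosphine. The whole bears one positive charge in all, and no counterion was included. The origin of the structures and energies is a neural network potential named OrbMol v2. Alkyne carbon C2 sits on a methylene group attached to the amide nitrogen, which bears H5. Amide carbon C3 carries O1 and sits on a six-membered ring fused to a benzene ring, and the next carbon of that ring bears a sulfone with oxygen O6 and a chlorophenyl group. What happens here is the attack of an amide oxygen on an alkyne bound to gold. By the drawing, C2-O1 forms, and Au4-C2 breaks, closing a five-membered ring of O1, C3, the nitrogen, the methylene carbon and C2.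

The forecaster saw the drawing, the kind of step, the method and a note on the starting form, but no number. The forecaster reasoned that the strongly donating phosphine would soften the gold fragment, activating the alkyne only moderately while stabilising the vinyl gold product well. It expected gold to slip toward C7 as C2 took on positive character, and it noted that C2 was the carbon reached by a favourable exo closure. It judged O1 a good nucleophile whose attack would spread the positive charge over an oxazolinium ring, and with some ring strain and alkyne bending to pay for, it expected a modest barrier and an early-to-middle saddle point. It reasoned that charge building on nitrogen would make H5 more acidic, tightening its contact with O6 through the saddle point and into the product. It judged the step clearly downhill, as a pi bond gave way to a carbon-oxygen sigma bond and a strong gold-vinyl bond. It pictured C2-O1 at the transition state as well inside a contact distance yet still long against the final bond, with Au4-C2 stretched as gold slid onto C7.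

C2-O1 moves from 2.14 Å at the saddle point to 1.47 Å in the product form. For C2-O1 in the transition state the forecast was 2.05 Å, 0.09 Å too short. Au4-C2 passes from 2.34 Å through 2.71 Å at the saddle point to 3.00 Å. For Au4-C2 at the transition state the forecast was 2.55 Å, 0.16 Å too short. Au4-C7 passes from 2.25 Å in the reactant form to 2.13 Å in the transition structure and to 2.06 Å in the product form. In the reactant form C7-C2 is 1.22 Å, at the saddle point 1.24 Å, in the product form 1.31 Å. In the reactant form the contact H5···O6 is 1.9 Å, at the saddle point 1.9 Å, in the product form 1.8 Å. The remaining steps of the cycle were left out. At the saddle point O1-C3 is 1.23 Å; it is 1.22 Å in the reactant form and 1.29 Å in the product form. OrbMol v2 was fitted to ωB97M-V/def2-TZVPD, and a small network trained at that level on similar steps corrected the electronic energies. The angle Au4-C7-C2 passes from 79° through 104° at the transition state to 124°. The scale is gas-phase electronic energy, from the first minimum. The step has a barrier of 16.7 kcal/mol. A single starting conformer underlies the barrier. The guess for the barrier, 11.0 kcal/mol, was 5.7 kcal/mol too low. The second minimum sits 1.8 kcal/mol above the first. The same profile gives an activation barrier of 14.9 kcal/mol for the way back. On the end minus the start the forecaster offered -15.0 kcal/mol, which is 16.8 kcal/mol too low.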